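Which bonds change when this ring meets the boron-bearing alkyne, and what does the step cost?

Let us begin with the drawing: `c1n[cH:5][n:7][n:9][cH:3]1.COB(OC)[C:2]#[CH:6]>>COB(OC)[c:2]1[cH:5]nc[cH:3][cH:6]1.[N:9]#[N:7]`. The six-membered ring holds three nitrogen atoms, and two of them, N7 and N9, are bonded to each other. C3 is bonded to N9 and C5 to N7, each of these carbons carries a hydrogen, and C5 has the third ring nitrogen as its other neighbour. Partner A is `c1[cH:3][n:9][n:7][cH:5]n1`, which bears C3, C5, N7 and N9, and partner B is `[CH:6]#[C:2]B(OC)OC`, which bears C2 and C6. On partner B, C2 carries the boron with its two methoxy groups, and C6 carries a hydrogen.

Reading across the arrow, C3-C6 and C5-C2 are the two new bonds, C3-N9 and N7-C5 are the two that break, and N7 and N9 leave the ring as dinitrogen. The step drawn here, read from left to right, is a Diels-Alder reaction of a triazine or pyridazine with an alkyne in which dinitrogen leaves in the same kinetic step. From the saddle point the path followed at this level leads down to the aromatic ring and dinitrogen and passes the bicyclic adduct's geometry without stopping at a minimum.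

Two questions stay open. How far apart are the carbons of the new bonds at the saddle point, and have the ring bonds begun to stretch there? The optimised structure has C3-C6 at 2.02 Å and C5-C2 at 2.28 Å and C3-N9 at 1.39 Å and N7-C5 at 1.38 Å at the transition state. The reactants have C3-N9 measuring 1.33 Å at the reactant end of the path and N7-C5 measuring 1.33 Å.

A scale comes next: the charges are IAO charges and the bond orders are of Wiberg's kind, in the IAO basis, at B3LYP-D3(BJ)/def2-SVP. How far has each bond come? Of the two new bonds, the bond order of C3-C6 at the transition state, 0.43, is larger than that of C5-C2, 0.30. Of the two breaking bonds, the bond order of C3-N9 at the transition state, 1.22, and that of N7-C5, 1.24, are about the same. The four forming and breaking bonds have made 22% of their change in bond order on average at the transition state, and this is an early transition state.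

In what sequence do the bonds move? Along the path C3-N9 lags behind C3-C6, and along the path C3-N9 and N7-C5 change together. The path runs in two stages through a single transition state, with no minimum between them.

How high is the saddle point? The level is B3LYP-D3(BJ)/def2-TZVP//B3LYP-D3(BJ)/def2-SVP in the gas phase and the energies are given in free energy (low modes after Grimme, 1 atm), unless something else is named; a barrier is counted from the separated molecules. The climb comes out as a barrier in free energy (low modes after Grimme, 1 atm) above the separated molecules at B3LYP-D3(BJ)/def2-TZVP//B3LYP-D3(BJ)/def2-SVP in the gas phase that comes to 35.1 kcal/mol.

What does it cost to bend each partner into its shape at the saddle point? The electronic distortion energy of partner B at B3LYP-D3(BJ)/def2-SVP in the gas phase, 10.3 kcal/mol, is smaller than that of partner A, 23.7 kcal/mol. The 23.7 kcal/mol of electronic energy to distort partner A, the 10.3 kcal/mol of electronic energy to distort partner B and the electronic interaction energy of -17.5 kcal/mol between them add up to the barrier of 16.5 kcal/mol in electronic energy above the separated molecules at B3LYP-D3(BJ)/def2-SVP in the gas phase.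

And where does the step end? The step closes with a reaction energy in free energy (low modes after Grimme, 1 atm) between the separate, relaxed molecules of the two sides at B3LYP-D3(BJ)/def2-TZVP//B3LYP-D3(BJ)/def2-SVP in the gas phase that comes to -87.5 kcal/mol.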